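`CO[C-:3]([CH:6]=[CH2:1])[N+:5]#[C:9]C>>CO[C:3]1=[CH:6][CH2:1][C:9](C)=[N:5]1`

`CC(C)(C)[C-:3]([CH:6]=[CH2:1])[N+:5]#[C:9]C>>CC(C)(C)[C:3]1=[CH:6][CH2:1][C:9](C)=[N:5]1`

Read from left to right, both reactions drawn here are of one class: each is a 1,5-electrocyclisation of a C-vinyl nitrile ylide.

Both the methoxy member and the tert-butyl member start from the same open-chain skeleton. A vinyl group made of C6 and C1, with C1 as its methylene end, hangs on C3, and C3 carries the formal negative charge. C3 is also bonded to N5, which carries the formal positive charge and is triple-bonded to C9, and C9 bears a methyl group. The ring closure is identical in both: C1 bonds to C9, and C9-C1 is the new bond. No bond breaks as drawn. In the same step C6-C1 drops to a single bond and C3-C6 rises to a double bond. N5 and C9, triple-bonded in the reactant, are double-bonded in the product. The one change between the members is the group on C3: a methoxy group, joined through oxygen, or a tert-butyl group, joined through its central carbon. C3 is at neither end of the new bond: C6 stands between it and C1, and N5 stands between it and C9. Each product is a neutral five-membered ring of one nitrogen and four carbons. In it, C1 is a methylene carbon beside C9, and the changed group stays on C3, beside N5.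

The kind of energy and the medium stay the same throughout: electronic energy, in the gas phase; no structure is optimised anew for either level: the geometries are those of B3LYP-D3(BJ)/def2-SVP; the zero of both barriers is the reactant at its lowest located minimum; at 1.0 kcal/mol or less a gap counts as too close to call.

The methoxy member comes to a barrier of 10.1 kcal/mol at B3LYP-D3(BJ)/def2-SVP, the tert-butyl member to one of 12.1 kcal/mol: the two lie 2.0 kcal/mol apart, and the methoxy member has the lower barrier.

At B3LYP-D3(BJ)/def2-TZVP, the methoxy member has a barrier of 9.6 kcal/mol and the tert-butyl member one of 11.6 kcal/mol; between the two lies a gap of 2.0 kcal/mol, the methoxy member being the lower.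

The barriers move by -0.5 kcal/mol for the methoxy member and by -0.5 kcal/mol for the tert-butyl member between B3LYP-D3(BJ)/def2-SVP and B3LYP-D3(BJ)/def2-TZVP; the gap, the tert-butyl member's barrier less the methoxy member's, stays at +2.0 kcal/mol: unchanged to the tenth.

Over 112 counted pairs, made of 98 reactions of this class, the median size of a barrier's move is 0.5 kcal/mol, that of a gap's move 0.2 kcal/mol; 0.5 kcal/mol or less is the move of eight gaps in ten; the order that is called at B3LYP-D3(BJ)/def2-SVP, in 57 pairs, stands at B3LYP-D3(BJ)/def2-TZVP in 51, is turned round in none and is too close to call in 6; this pair is one of those counted.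

Where a further pair of the class comes in, the estimate of the gap at B3LYP-D3(BJ)/def2-TZVP is the gap at B3LYP-D3(BJ)/def2-SVP, to within 0.5 kcal/mol in eight cases of ten; a barrier by itself moves by 0.5 kcal/mol in the median, at least twice as far as a gap (0.2 kcal/mol); how true either level is lies outside these numbers.

This pair's gap moves by 0.0 kcal/mol, within the allowance of 0.5 kcal/mol; the methoxy member has the lower barrier at B3LYP-D3(BJ)/def2-SVP and at B3LYP-D3(BJ)/def2-TZVP alike: the order holds.

How often such an estimate holds was counted on some computed cases of the class; for further cases it may hold less often.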